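In the reaction as drawn, `N=[C:5]=[N:9][CH:4]=[CH2:8]>>[H]/N=[C:5]1\[N:9]2[CH2:8][CH:4]12`, a vinyl group sits on N9 and an imino group on C5. The steps of one class all share one pattern of changing bonds between the same elements; in this step a carbon-carbon bond forms, a carbon-nitrogen bond forms, a carbon-carbon double bond becomes a single bond and a carbon-nitrogen double bond becomes a single bond; the members are steps that start from one molecule, taken from a public data set and computed anew. The class takes in which changing bonds share an atom and leaves out all else in a structure; in size the members go up to 9 non-hydrogen atoms. N9 belongs to a carbodiimide unit and carries the vinyl group, with C4 as the vinyl carbon bonded to N9 and C8 as the methylene end; C4 bears one hydrogen and C8 two. C5 is the central carbon of the unit, with double bonds to N9 and to the terminal nitrogen, which bears one hydrogen. The reactant is an open chain with no formal charge, and its four reacting atoms run in the sequence C8, C4, N9, C5. Two new bonds cross this chain: C4-C5 forms between the vinyl carbon and the central carbon, and C8-N9 forms between the methylene end and the nitrogen. C4-C8 drops to a single bond, and N9-C5 drops to a single bond. The product is a bicycle of two three-membered rings sharing one edge, one ring of N9, C4 and C5 and the other of N9, C4 and C8. N9 is now a bridgehead with three ring bonds, C4 is the second bridgehead and keeps its hydrogen, and C5 bears the imino group outside the ring. On geometries from B3LYP-D3(BJ)/def2-SVP throughout: electronic energies in the gas phase, with barriers from the minimum at the reactant end of the path. From B3LYP/def2-SVP to B3LYP-D3(BJ)/def2-SVP this step's barrier goes from 73.2 kcal/mol to 72.9 kcal/mol: by -0.3 kcal/mol. For that change the class's median is -0.4 kcal/mol over 91 steps computed alike; eight of ten lie between -1.6 kcal/mol and +0.5 kcal/mol; this step lies inside that span. The class's median move is small, -0.4 kcal/mol, so it is the allowance that counts; what carries over to a next step computed alike is the barrier at B3LYP/def2-SVP plus the class's median, with an allowance of 1.2 kcal/mol, as an estimate of the barrier at B3LYP-D3(BJ)/def2-SVP: it held in eight of ten or more of these steps. With nothing added this step's barriers at B3LYP/def2-SVP and at B3LYP-D3(BJ)/def2-SVP lie 0.3 kcal/mol apart; adding the median gives 72.8 kcal/mol and leaves 0.1 kcal/mol: within the allowance. This step belongs to the 91 steps counted.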